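A: Read the groups off the drawing: `C[S:7][O:9][C:2]1([C:1]#[C:6]C(F)(F)F)CCCC1>>C[S@:7](=[O:9])[C:6](C(F)(F)F)=[C:1]=[C:2]1CCCC1`. On the left, C2 is a carbon of the cyclopentane ring. It carries O9 and the alkyne carbon C1. O9 is joined to S7, and S7 bears a methyl group. At the far end of the alkyne, C6 bears the trifluoromethyl group.

B: Which alkyne carbon ends up bonded to sulfur?

A: C6, the carbon with the trifluoromethyl group, as drawn on the right. C6-S7 forms and C2-O9 breaks. C1-C2 rises to a double bond, and so does O9-S7, while C1-C6 drops from a triple to a double bond. The methyl group stays on S7, and the cyclopentane ring stays whole.

As drawn, from left to right, this step is a [2,3]-sigmatropic rearrangement of a propargylic sulfenate to an allenyl sulfoxide.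

B: Where do the structures come from?

A: The saddle point and the minima on both sides were optimised at B3LYP-D3(BJ)/def2-SVP. At the saddle point, the reacting atoms form a ring of five atoms. Every other level is a single point on those structures.

B: Then two things are open. How high is the barrier at each level? And how far does each single point stand from the level of the optimisation?

A: Take the barriers in turn. The setting, unless another is named: electronic energy, B3LYP-D3(BJ)/def2-SVP, the gas phase, with a barrier measured from the reactant at its lowest located minimum. The level of the optimisation gives a 17.5 kcal/mol barrier at B3LYP-D3(BJ)/def2-SVP in the gas phase, in electronic energy, above the reactant at its lowest located minimum.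

B: And the two single points?

A: The first single point gives a 20.8 kcal/mol barrier at M06-2X/6-311+G(d,p)//B3LYP-D3(BJ)/def2-SVP in the gas phase, in electronic energy, above the reactant at its lowest located minimum. The remaining one gives a 22.1 kcal/mol barrier at ωB97X-D/def2-SVP//B3LYP-D3(BJ)/def2-SVP in the gas phase, in electronic energy, above the reactant at its lowest located minimum.

B: Now the reaction energies, in the same sequence, from the cyclopentyl sulfenate to the allene.

A: The level of the optimisation gives a reaction energy of 2.9 kcal/mol at B3LYP-D3(BJ)/def2-SVP in the gas phase, in electronic energy, between the reactant and the product, each at its lowest located minimum. The next single point gives a reaction energy of 5.1 kcal/mol at M06-2X/6-311+G(d,p)//B3LYP-D3(BJ)/def2-SVP in the gas phase, in electronic energy, between the reactant and the product, each at its lowest located minimum. The remaining one gives a reaction energy of 4.8 kcal/mol at ωB97X-D/def2-SVP//B3LYP-D3(BJ)/def2-SVP in the gas phase, in electronic energy, between the reactant and the product, each at its lowest located minimum.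

B: Back to the saddle point, then. What separates each single point from the level of the optimisation?

A: Start with the first single point: in electronic energy in the gas phase, the change from B3LYP-D3(BJ)/def2-SVP to M06-2X/6-311+G(d,p)//B3LYP-D3(BJ)/def2-SVP raises the barrier, counted from the reactant at its lowest located minimum, by 3.3 kcal/mol. For the remaining level, in electronic energy in the gas phase, the change from B3LYP-D3(BJ)/def2-SVP to ωB97X-D/def2-SVP//B3LYP-D3(BJ)/def2-SVP raises the barrier, counted from the reactant at its lowest located minimum, by 4.6 kcal/mol. Outside that comparison, ωB97M-V/def2-TZVP, which benchmarks usually find more accurate, gives this step a barrier of 17.6 kcal/mol and a reaction energy of -5.5 kcal/mol on the same geometries. In electronic energy the step is therefore downhill, not uphill.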